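Student: What happens in `C/[CH:9]=[N:3]/[CH:5](C)N.[H]/[N:8]=[CH:7]/C>>C[CH:7]([NH2:8])[CH:9](C)/[N:3]=[C:5](\C)N`, and how does the hydrogen get across?

Tutor: Let us begin with the bonds that have to be made and broken. C9-C7 forms, N8-H5 forms, and C5-H5 breaks: two new bonds and one lost. Three further bonds change their order. C7-N8 drops to a single bond, C9-N3 drops to a single bond, and C5-N3 rises to a double bond.

Now read the two molecules, one at a time. In one of them, C9 carries a methyl group and is double-bonded to N3. N3 is joined to C5, and C5 carries a methyl group, an amino group and H5. In the other, C7 carries a methyl group and is double-bonded to N8, and N8 carries a hydrogen of its own.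

In the drawn product, C7 is joined to C9, N8 holds the former H5 beside its own hydrogen, and N3 is double-bonded to C5, which keeps its methyl and amino groups. So H5 has to cross from C5 to N8, and the carbons C9 and C7 have to meet. At the transition state the reacting atoms form a ring of six atoms: C9, C7, N8, H5, C5 and N3.

Two conventions come in here. What follows is electronic energy at B3LYP-D3(BJ)/def2-SVP in the gas phase wherever nothing else is named, with each barrier counted from the complex of the two partners. For the bonds, the bond orders are of Wiberg's kind, in the IAO basis.

Where do C9, C7 and H5 stand on the climb? 26% into the stretch of the path in which the bonds change, the electronic energy at B3LYP-D3(BJ)/def2-SVP in the gas phase stands at 12.8 kcal/mol above the complex of the two partners; C9-C7 is 2.60 Å long (bond order 0.06), N8-H5 is 1.70 Å long (0.12), C5-H5 is 1.12 Å long (0.79).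

Where does the transition state lie? The transition state lies at 51% of the stretch of the path in which the bonds change. How high is the barrier? In the calculation, the climb comes out as a 23.9 kcal/mol barrier in electronic energy above the complex of the two partners at B3LYP-D3(BJ)/def2-SVP in the gas phase. Beside it stands a 33.7 kcal/mol barrier in electronic energy above the complex of the two partners at ωB97M-V/def2-TZVP//B3LYP-D3(BJ)/def2-SVP in the gas phase.

How far have the bond changes come at the saddle point? Judged by how far the bond changes have come, the transition state is central. Look at C9-C7 beside N8-H5 and C5-H5: at the transition state, C9-C7 is less advanced than N8-H5, and at the transition state, C9-C7 is less advanced than C5-H5. The path has a single stage.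

Then look at C9-C7, N8-H5 and C5-H5 once more, on the far side of the saddle point. 97% into the stretch of the path in which the bonds change, the electronic energy at B3LYP-D3(BJ)/def2-SVP in the gas phase stands at 11.9 kcal/mol below the complex of the two partners; C9-C7 is 1.84 Å long (bond order 0.82), N8-H5 is 1.02 Å long (0.90), C5-H5 is 2.17 Å long (0.02).

The point at 97% of that stretch is not the path's end: its energy stands 17.5 kcal/mol above the minimum at the product end of the path. The calculation gives a reaction energy of -29.4 kcal/mol in electronic energy between the minima at the two ends of the path at B3LYP-D3(BJ)/def2-SVP in the gas phase.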